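In `COC(=O)C[N+:8](=[CH2:5])[O-:3]` the carbon end C5 is a bare methylene, N8 carries a methylene bearing a methyl ester, and O3 holds the formal negative charge. In `COC(=O)OC[C:4]#[CH:2]` the terminal carbon C2 bears just its hydrogen, and C4 carries a methylene tied through oxygen to a methyl carbonate. The step as drawn is `COC(=O)C[N+:8](=[CH2:5])[O-:3].COC(=O)OC[C:4]#[CH:2]>>COC(=O)C[N:8]1[CH2:5][C:4](COC(=O)OC)=[CH:2][O:3]1`. Two bonds form, C5-C4 and O3-C2, and the product has a five-membered ring in which N8 and O3 are joined. C5-N8 drops to a single bond and C4-C2 drops to a double bond.

The step drawn here, read from left to right, is a 1,3-dipolar cycloaddition of a nitrone to an alkyne.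

From these structures one would expect neither partner to be strongly activated. The forecaster thought that the carbonate oxygen would do little to polarize the triple bond. The forecaster expected a barrier near the middle of the range for nitrones with alkynes. It reasoned that in-plane distortion of the alkyne would cost more than that of an alkene. The forecaster judged that the new ring double bond would be conjugated with nothing strong and expected an exothermic step.

For the figures that follow, unless the sentence names something else, read every energy as electronic energy at ωB97M-V/def2-TZVP on geometries from B3LYP-D3(BJ)/def2-SVP in the gas phase and every barrier as measured from the separated molecules. The calculation gives a barrier of 9.4 kcal/mol at ωB97M-V/def2-TZVP//B3LYP-D3(BJ)/def2-SVP in the gas phase, in electronic energy, above the separated molecules. The blind forecast of 17.0 kcal/mol for the barrier in electronic energy above the separated molecules at ωB97M-V/def2-TZVP//B3LYP-D3(BJ)/def2-SVP in the gas phase lies 7.6 kcal/mol over the calculated value.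

Counting the zero-point energy brings a barrier of 10.7 kcal/mol at ωB97M-V/def2-TZVP//B3LYP-D3(BJ)/def2-SVP in the gas phase, in electronic energy with zero-point energy, above the separated molecules. Enthalpy comes in at a barrier of 10.2 kcal/mol at ωB97M-V/def2-TZVP//B3LYP-D3(BJ)/def2-SVP in the gas phase, in enthalpy, above the separated molecules. Free energy with the harmonic treatment gives a barrier of 23.2 kcal/mol at ωB97M-V/def2-TZVP//B3LYP-D3(BJ)/def2-SVP in the gas phase, in free energy (harmonic, 1 atm), above the separated molecules. Treating the low modes after Grimme gives a barrier of 24.4 kcal/mol at ωB97M-V/def2-TZVP//B3LYP-D3(BJ)/def2-SVP in the gas phase, in free energy (low modes after Grimme, 1 atm), above the separated molecules.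

The standard state says at which concentration each species is counted: a gas at a fixed pressure, a dissolved species at a fixed molarity. Moved to the molar standard state, the harmonic treatment yields a barrier of 21.3 kcal/mol at ωB97M-V/def2-TZVP//B3LYP-D3(BJ)/def2-SVP in the gas phase, in free energy (harmonic, 1 M), above the separated molecules. The Grimme treatment on that same footing yields a barrier of 22.5 kcal/mol at ωB97M-V/def2-TZVP//B3LYP-D3(BJ)/def2-SVP in the gas phase, in free energy (low modes after Grimme, 1 M), above the separated molecules.

Next the method changes. On the geometries optimised at B3LYP-D3(BJ)/def2-SVP, the saddle point's and those of the minima on both sides, the barrier in electronic energy above the separated molecules in the gas phase comes to 3.7 kcal/mol at B3LYP-D3(BJ)/def2-SVP, 2.9 kcal/mol at B3LYP-D3(BJ)/6-31G(d), 9.3 kcal/mol at B3LYP-D3(BJ)/def2-TZVP, 11.8 kcal/mol at ωB97X-D/def2-TZVP and 9.4 kcal/mol at ωB97M-V/def2-TZVP. Each method can be set against the one that made the geometries. Going from B3LYP-D3(BJ)/def2-SVP to B3LYP-D3(BJ)/6-31G(d)//B3LYP-D3(BJ)/def2-SVP, in electronic energy in the gas phase, moves the barrier, counted from the separated molecules, by 0.8 kcal/mol: the two values count as about the same. Going from B3LYP-D3(BJ)/def2-SVP to B3LYP-D3(BJ)/def2-TZVP//B3LYP-D3(BJ)/def2-SVP, in electronic energy in the gas phase, raises the barrier, counted from the separated molecules, by 5.6 kcal/mol. Going from B3LYP-D3(BJ)/def2-SVP to ωB97X-D/def2-TZVP//B3LYP-D3(BJ)/def2-SVP, in electronic energy in the gas phase, raises the barrier, counted from the separated molecules, by 8.1 kcal/mol.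

Now to where the step leads. The step has a -45.8 kcal/mol reaction energy at ωB97M-V/def2-TZVP//B3LYP-D3(BJ)/def2-SVP in the gas phase, in electronic energy, between the minima at the two ends of the path. It shows a -43.0 kcal/mol reaction energy at B3LYP-D3(BJ)/def2-SVP in the gas phase, in electronic energy, between the minima at the two ends of the path. It also has a -55.0 kcal/mol reaction energy at ωB97M-V/def2-TZVP//B3LYP-D3(BJ)/def2-SVP in the gas phase, in electronic energy, between the separate, relaxed molecules of the two sides. The blind forecast of -38.0 kcal/mol for the reaction energy in electronic energy between the separate, relaxed molecules of the two sides at ωB97M-V/def2-TZVP//B3LYP-D3(BJ)/def2-SVP in the gas phase lies 17.0 kcal/mol over the calculated value.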